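Which bonds change when this carbene reacts, and what does each reacting carbon carry at the start and at the end?

Start with what sits on the reacting carbons in `Cl[C:3][CH2:9]C1CCC1>>Cl/[CH:3]=[CH:9]\C1CCC1`: a chlorine atom on C3, and on its neighbour C9 a cyclobutyl group, H9 and an unnamed hydrogen. As drawn, from left to right, this step is a 1,2-shift of hydrogen in a singlet carbene.

Now count the bonds at each of these carbons in the reactant, `Cl[C:3][CH2:9]C1CCC1`. C3 has two, one to chlorine and one to C9, and the drawing gives it no hydrogen and no formal charge; this two-bonded carbon is the carbene centre. C9 has four single bonds: to C3, to H9, to the unnamed hydrogen and to one carbon of the cyclobutyl group. The ring itself is a saturated ring of four carbons, drawn the same on both sides of the arrow, and none of its bonds changes.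

Three bonds change, all among the named atoms. H9-C9 breaks. H9-C3 forms. C9-C3 rises to a double bond. The carbon-chlorine bond and the bond from C9 to the ring remain as drawn, and reactant and product are isomers.

The product, `Cl/[CH:3]=[CH:9]\C1CCC1`, is an alkene: C3 now bears chlorine and the former H9, C9 bears the unnamed hydrogen and the cyclobutyl group, and each of these two carbons has three neighbours. The chlorine and the cyclobutyl group are drawn on the same side of the double bond.

Counted from the reactant at its lowest located minimum; in this class one molecule passes through the saddle point; all at B3LYP-D3(BJ)/def2-SVP in the gas phase, the geometries and harmonic frequencies too. Added here is the change in zero-point energy, the energy that a molecule's vibrations keep even at absolute zero. 8.6 kcal/mol in electronic energy, 6.9 kcal/mol with zero-point energy: a correction of -1.7 kcal/mol. In the 117 reactions counted for this class the median correction is -2.0 kcal/mol, four in five from -2.6 kcal/mol to -1.6 kcal/mol. A margin of 0.6 kcal/mol around the electronic barrier less 2.0 kcal/mol took in at least four in five of these reactions: keep it for a further reaction. Here: 6.6 kcal/mol with the median correction, 6.9 kcal/mol by the calculation: 0.3 kcal/mol apart, inside the margin.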